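What exactly changes, atom by atom, when this sulfine meets this alkyne?

Begin with the groups at the reacting atoms, and read them off the drawing: `C[C:9](C)=[S+:3][O-:4].C[C:2]#[C:8]c1cccc(F)c1>>C[C:9]1(C)[S:3][O:4][C:8](c2cccc(F)c2)=[C:2]1C`. As drawn, from left to right, this step is a 1,3-dipolar cycloaddition of a sulfine (a thiocarbonyl oxide) to an alkyne.

On the left stand two molecules. In the sulfine, C9 carries two methyl groups and no hydrogen, and a double bond joins it to S3. S3 bears a formal positive charge and is bonded to O4, which bears a formal negative charge. In the alkyne, a triple bond joins C2 and C8. C2 carries a methyl group, and C8 carries a phenyl ring whose fluorine stands meta to the ring carbon bonded to C8. The two alkyne carbons therefore carry different groups, and the drawing gives each its own partner.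

On the right stands one neutral molecule, with a ring of five atoms in the sequence C9, S3, O4, C8, C2. Two bonds are new. C9-C2 forms between two carbons that both carry methyl groups, and O4-C8 forms between the oxygen and the carbon that bears the fluorophenyl ring. No bond breaks in the drawing. C9-S3 drops to a single bond, and C2-C8 drops to a double bond. C9 ends with four single bonds, and S3 and O4 carry no formal charge in the product.

The comparison is of electronic energies in the gas phase; reaction energies are differences between the separate, relaxed molecules of the two sides; the geometries come from B3LYP-D3(BJ)/def2-SVP and stay the same at both levels. This step's reaction energy reads -54.5 kcal/mol at B3LYP-D3(BJ)/def2-SVP and -36.4 kcal/mol at B3LYP-D3(BJ)/def2-TZVP; that is a shift of +18.1 kcal/mol. In this class, with 679 steps counted, the shift has its median at +19.0 kcal/mol; +17.7 kcal/mol to +20.7 kcal/mol holds eight of ten; this step, one of those counted, lies inside that span. Given a further step of the class, add 19.0 kcal/mol to the value at B3LYP-D3(BJ)/def2-SVP, and the result estimates that step's reaction energy at B3LYP-D3(BJ)/def2-TZVP, usually to within 1.7 kcal/mol (how far that span reaches from its median); the margin is on the shift between the two levels alone, not on how accurate either level is. This step by the rule: -54.5 kcal/mol plus 19.0 kcal/mol comes to -35.5 kcal/mol, where B3LYP-D3(BJ)/def2-TZVP gives -36.4 kcal/mol, a gap of 0.9 kcal/mol, inside the margin.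

How often such an estimate holds was counted on some computed cases of the class; for further cases it may hold less often.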